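Which bonds are made and which are lost in the step `Br[C:5]#[N+:7][O-:8].COC(=O)[C:2]#[C:3]C(C)(C)C>>COC(=O)[c:2]1[o:8][n:7][c:5](Br)[c:3]1C(C)(C)C`, and what stands at its reacting atoms?

The step drawn here, read from left to right, is a 1,3-dipolar cycloaddition of a nitrile oxide to an alkyne.

C5-C3 and O8-C2 are the two new bonds, and the drawing marks no bond as lost outright. The left side holds two molecules. One is bromonitrile oxide, a neutral molecule with separated formal charges: N7 bears the positive one and O8 the negative one, and C5-N7 is a triple bond. The other is an alkyne whose triple bond is C3-C2, in the middle of its carbon chain. The new bond from O8 goes to C2, which carries the methyl ester group. The new bond from C5, which carries a bromine atom, goes to C3, which carries a tert-butyl group. The right side holds one molecule, an isoxazole, whose ring of five atoms runs O8, N7, C5, C3, C2 and back to O8. C5-N7 and C3-C2 are triple no longer: each stands in that ring as a ring bond. The product carries no formal charge on N7 or O8.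

Everything here is at B3LYP-D3(BJ)/def2-SVP in the gas phase, the geometries and harmonic frequencies too; both reaction energies are taken between the separate, relaxed molecules of the two sides, the reactant side's energy being taken off the product side's; throughout this class two molecules become one; free energies are for ideal gases at 298.15 K, each species at 1 atm. For this step the calculation gives a reaction energy of -83.2 kcal/mol in electronic energy and of -62.9 kcal/mol in free energy: its correction is +20.3 kcal/mol. +17.9 kcal/mol is the entropy term by itself: two freely moving molecules have become one, which trades translation and rotation for vibration; the remaining +2.4 kcal/mol of the correction comes from zero-point energy and thermal enthalpy. Taking every class together, over 22,021 computed steps in which two molecules become one, none larger than 28 non-hydrogen atoms, the median of the corrections is +18.1 kcal/mol and four in five fall between +16.1 kcal/mol and +19.7 kcal/mol; a step of an unknown class can go by this: add 18.1 kcal/mol to its electronic reaction energy, give or take 2.0 kcal/mol. That margin comes from the classes counted, most of them cycloadditions, and does not hold for every class: many steps that join two molecules add only about 15 kcal/mol. Among 231 counted steps of this class the median correction is +18.6 kcal/mol; +17.1 kcal/mol to +20.4 kcal/mol holds four in five; the step told here stands inside that range. On a further step of the class the estimate of the reaction energy in free energy is its electronic reaction energy plus 18.6 kcal/mol, give or take 1.8 kcal/mol, that range's farthest reach from its median; neither margin says how accurate a reaction energy is at this level: each measures the spread of the correction. This step by the coarser rule: -65.1 kcal/mol, against -62.9 kcal/mol from the calculation, a gap of 2.2 kcal/mol, outside that rule's margin of 2.0 kcal/mol. Worked with the class's median, -83.2 kcal/mol plus 18.6 kcal/mol comes to -64.6 kcal/mol, 1.7 kcal/mol from the computed -62.9 kcal/mol, inside the class's margin of 1.8 kcal/mol; here the class's rule comes nearer.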